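`CC(=O)[N-:8]/[N+:5](C)=[N:1]/C(F)(F)F.C[CH:9]=[CH2:4]>>CC(=O)[N:8]1[N:5](C)[N:1](C(F)(F)F)[CH2:4][C@@H:9]1C`

`CC(=O)[N-:8]/[N+:5](C)=[N:1]/C1CC1.C[CH:9]=[CH2:4]>>CC(=O)[N:8]1[N:5](C)[N:1](C2CC2)[CH2:4][C@@H:9]1C`

The two reactions shown share their class: either one, taken from left to right as drawn, is a 1,3-dipolar cycloaddition of an azimine to an alkene.

The trifluoromethyl member and the cyclopropyl member have the same alkene on the left-hand side and the same three-nitrogen core in the azimine. In the alkene, C9 carries a methyl group and is doubly bonded to the terminal methylene carbon C4. In the azimine, three nitrogens are joined in a row: N8 carries an acetyl group and a formal negative charge, N5 carries a methyl group and a formal positive charge, and N5 is doubly bonded to N1. The right-hand side of each reaction is one uncharged molecule with a saturated five-membered ring, which runs through N8, N5, N1, C4 and C9 in that sequence. This molecule has two bonds that the left-hand side lacks: N1-C4 and N8-C9. N1-N5 drops to a single bond, and C4-C9 drops to a single bond. The formal charges are gone. The one changed group is the trifluoromethyl group of the trifluoromethyl member, which stands in the place of the cyclopropyl group of the cyclopropyl member. On each side it sits directly on N1, an atom whose bonds change: on the left-hand side N1 is the terminal nitrogen of the azimine, and on the right-hand side it is the ring nitrogen between N5 and C4.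

One definition serves both members: right-hand side less left-hand side, taken between the separate, relaxed molecules of the two sides; only the medium changes; the reaction energies stay electronic and at B3LYP-D3(BJ)/def2-SVP; which member has the lower, that is the more negative, reaction energy is said only for differences above 1.0 kcal/mol; the same structures, those optimised in the gas phase, are used in both media.

In the gas phase the trifluoromethyl member shows a reaction energy of -45.9 kcal/mol, the cyclopropyl member one of -49.3 kcal/mol: a difference of 3.4 kcal/mol, and the cyclopropyl member lies lower.

The reaction energies in a conductor-like polarizable continuum model of toluene are -44.7 kcal/mol (the trifluoromethyl member) and -46.7 kcal/mol (the cyclopropyl member): a difference of 2.0 kcal/mol, and the cyclopropyl member lies lower.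

On paper, the cyclopropyl member's reaction forwards and the trifluoromethyl member's backwards add up to an exchange, whose energy is the cyclopropyl member's reaction energy less the trifluoromethyl member's.

The trifluoromethyl member's reaction energy shifts by +1.2 kcal/mol between the gas phase and the conductor-like model of toluene; the cyclopropyl member's shifts by +2.6 kcal/mol; that takes the difference from -3.4 kcal/mol to -2.0 kcal/mol: a change of 1.4 kcal/mol.

The count for this class covers 289 pairs built from 214 reactions: a reaction energy shifts by 3.3 kcal/mol in the median, a difference by 0.5 kcal/mol (sizes only); eight in ten differences change by 0.9 kcal/mol at most; of 224 pairs with a lower member in the gas phase, that member is still the lower in the conductor-like model of toluene in 207, the other one in none, and the call is too close in 17; that count includes this pair.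

Given a further pair from this class, take the difference in the conductor-like model of toluene to be its value in the gas phase: within 0.9 kcal/mol of that value eight times out of ten; the ranking is kept in 207 of 224 ranked pairs; one reaction energy alone shifts by 3.3 kcal/mol in the median, at least double the 0.5 kcal/mol of a difference; the 0.9 kcal/mol reflects how the differences scatter, not how accurate the continuum model is.

Carried over unchanged, this pair's difference would be off by 1.4 kcal/mol, outside the 0.9 kcal/mol allowed; and the cyclopropyl member keeps the lower reaction energy from the gas phase to the conductor-like model of toluene.

How often such an estimate holds was counted on some computed cases of the class; for further cases it may hold less often.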